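Which bonds have to be made and broken in `CC/[N:1]=[C:5](\C)[O:2][C:8](C)=O>>CC[N:1]([C:5](C)=[O:2])[C:8](C)=O`? N1-C8 has to be made, and O2-C8 has to be broken. As drawn, from left to right, this step is a Mumm rearrangement.

What do you have on the left? One open-chain molecule, with no ring and with no formal charge on any atom. Start at N1: it carries an ethyl group and stands in a double bond to C5. Now go to C5: besides N1, it bears a methyl group and O2. O2 is the bridge, an oxygen joined to C5 on one side and to C8 on the other. And C8? It bears a methyl group and a doubly bonded oxygen, so C8 and these two neighbours make up an acetyl group attached to O2. That doubly bonded oxygen carries no label: it stands outside the list of bonds that change, and so do both methyl groups and the ethyl group.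

What has to happen between the two sides? The acetyl group has to leave O2 and end up on N1, so C8 exchanges an oxygen partner for a nitrogen partner. The bonds at C5 answer to that. C5-O2 rises to a double bond. C5-N1 drops to a single bond.

And what is new on the right? N1 now bears three singly bonded groups: the ethyl group, C5 and C8. C5 and C8 each bear a methyl group and a doubly bonded oxygen, and on C5 that oxygen is O2.

Geometries from B3LYP-D3(BJ)/def2-SVP; on them electronic energies in the gas phase, barriers from the reactant at its lowest located minimum. From B3LYP-D3(BJ)/def2-SVP to B3LYP-D3(BJ)/def2-TZVP this step's barrier goes from 18.1 kcal/mol to 18.1 kcal/mol: by 0.0 kcal/mol. Of its class 39 steps are computed alike: for them that move has a median of 0.0 kcal/mol, and eight of ten lie between -0.5 kcal/mol and +0.5 kcal/mol: this step lies inside that span. The class's median move, 0.0 kcal/mol, is small: what counts on a next step of this class computed alike is the allowance: the barrier at B3LYP-D3(BJ)/def2-SVP with the median added came within 0.5 kcal/mol of the barrier at B3LYP-D3(BJ)/def2-TZVP in eight of ten or more of these steps. For this step the sum is 18.1 kcal/mol and the barrier at B3LYP-D3(BJ)/def2-TZVP 18.1 kcal/mol: 0.0 kcal/mol apart, within the allowance.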